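Student: How near can somebody come to the transition state of this rearrangement who has nothing but the drawn structures?

Let us begin with what the forecaster had. It saw the reactant `[N-]=[N+]=CC(=O)COC(F)(F)F`, the two products `N#N` and `O=C=CCOC(F)(F)F`, the list of bonds that change, and the level and medium that were asked for. It saw no energy, no length and no bond order. In labels the step is `FC(F)(F)O[CH2:5][C:4]([CH:8]=[N+:3]=[N-:7])=[O:6]>>[N:7]#[N:3].FC(F)(F)O[CH2:5][CH:8]=[C:4]=[O:6]`. The drawing tells this much: C8 carries the diazo group and is joined to the carbonyl carbon C4, and C4 also carries the methylene carbon C5, which bears the trifluoromethoxy group. C8-N3 breaks and dinitrogen leaves. C5-C4 breaks, and C5-C8 forms, so the methylene carbon moves from one carbon to its neighbour and a ketene is left.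

From there the forecaster reasoned as follows. It expected the departure of dinitrogen to be the main motion at the saddle point and to carry the greater part of the barrier. The forecaster thought that the oxygen with its trifluoromethyl group should make C5 a poorer donor than a plain alkyl carbon, so that C5 would be reluctant to bridge toward C8. It expected this to add something to a barrier that it judged typical for loss of dinitrogen with alkyl migration. For the geometry, the forecaster reasoned that the old bond of C5 to C4 should be stretched only somewhat beyond a normal single bond, while the new bond to C8 should still be long. The forecaster argued that a step which frees a stable diatomic should release much energy, and that its saddle point should therefore come before the midpoint of the reorganisation.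

Now to the optimised saddle point, starting with the migrating carbon. On the side where C5 arrives, the structure has a C5-C8 distance of 2.21 Å at the transition state, against a C5-C8 distance of 1.50 Å at the product end of the path. The blind forecast of 2.25 Å for C5-C8 at the transition state is 0.04 Å longer than the calculated value and counts as a hit. On the side that C5 leaves, the calculation finds a C5-C4 distance of 1.64 Å, set against a C5-C4 distance of 1.53 Å at the reactant end of the path. For this second length, the blind forecast of 1.62 Å for C5-C4 at the transition state is 0.02 Å shorter than the calculated value and counts as a hit. The bond to nitrogen goes from a C8-N3 distance of 1.31 Å at the reactant end of the path to a C8-N3 distance of 2.12 Å at the transition state. The saddle point has a single imaginary frequency of 353i cm-1, and of the stretching of the three forming and breaking bonds in the imaginary mode, C8-N3 makes up 73%.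

How high does the saddle point lie? A word on conventions belongs here: the level is B3LYP-D3(BJ)/def2-TZVP//B3LYP-D3(BJ)/def2-SVP in the gas phase and the energies are given in electronic energy, unless something else is named; a barrier is counted from the reactant at its lowest located minimum. The step as a whole has a reaction energy in electronic energy between the separate, relaxed molecules of the two sides at B3LYP-D3(BJ)/def2-TZVP//B3LYP-D3(BJ)/def2-SVP in the gas phase that comes to -29.1 kcal/mol. For the climb the computed result is a barrier in electronic energy above the reactant at its lowest located minimum at B3LYP-D3(BJ)/def2-TZVP//B3LYP-D3(BJ)/def2-SVP in the gas phase that comes to 43.8 kcal/mol. On the height, then: the blind forecast of 29.0 kcal/mol for the barrier in electronic energy above the reactant at its lowest located minimum at B3LYP-D3(BJ)/def2-TZVP//B3LYP-D3(BJ)/def2-SVP in the gas phase lies 14.8 kcal/mol under the calculated value.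

What remains is how far each bond has come at the saddle point. To read the following figures, note that the bond orders are of Wiberg's kind, in the IAO basis and the charges are IAO charges, at B3LYP-D3(BJ)/def2-SVP. For the leaving group, C8-N3 stands at 82% of its change in bond order at the transition state. For the migrating carbon, C5-C4 stands at 23% of its change in bond order, and C5-C8 stands at 18% of its change in bond order. Over all of them, the three forming and breaking bonds have made 41% of their change in bond order on average. As to where the saddle point stands on the way, the blind forecast that the transition state would be early does not hold: this is a central transition state.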